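When a chlorinated five-membered ring diene meets a fluorinated aldehyde, which of the four ways of joining them has the lowest barrier? Start with the drawing, here for one of the four: `Cl[C:7]1=[CH:6]C[CH:5]=[CH:4]1.Fc1cc(F)cc([CH:3]=[O:9])c1>>Fc1cc(F)cc([C@H:3]2[C@H:5]3C[C@H:6]([C:7](Cl)=[CH:4]3)[O:9]2)c1`. The diene is `Cl[C:7]1=[CH:6]C[CH:5]=[CH:4]1`: C7 carries the chlorine, C7-C6 and C5-C4 are its double bonds, and a methylene links C5 to C6. The aldehyde is `Fc1cc(F)cc([CH:3]=[O:9])c1`, with C3 as the carbonyl carbon, O9 as its oxygen, and two fluorines on the benzene ring. The diene ends are C5 and C6, and C6 is the end beside C7.

The fork has two layers. In the para pair, C5-C3 and C6-O9 form; in the meta pair, C6-C3 and C5-O9 form. Each pair then splits by name into endo and exo, which gives four products: exo para `Fc1cc(F)cc([C@@H:3]2[O:9][C@@H:6]3C[C@H:5]2[CH:4]=[C:7]3Cl)c1`, endo meta `Fc1cc(F)cc([C@H:3]2[O:9][C@H:5]3[CH:4]=[C:7](Cl)[C@@H:6]2C3)c1`, endo para `Fc1cc(F)cc([C@@H:3]2[O:9][C@H:6]3C[C@@H:5]2[CH:4]=[C:7]3Cl)c1` and exo meta `Fc1cc(F)cc([C@H:3]2[O:9][C@@H:5]3[CH:4]=[C:7](Cl)[C@H:6]2C3)c1`. On every path, C7-C6, C5-C4 and C3-O9 drop to a single bond, and C4-C7 rises to a double bond. The reacting atoms form a ring of six atoms at each transition state.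

Three things are open. How far has each new bond come at each transition state? How high is each barrier? And what separates the four saddle points?

For how far a bond has come, one convention to keep in mind: bond orders are Wiberg bond orders in the IAO basis, at B3LYP-D3(BJ)/def2-SVP.

Start with exo para. Its saddle point shows lengths of 2.03 Å for C5-C3 and 1.97 Å for C6-O9 at the transition state of the exo para path. Here C5-C3 has covered 52% of the way to its product bond order, and C6-O9 has covered 44% of the way to its product bond order.

Then endo meta, with lengths of 1.98 Å for C6-C3 and 2.01 Å for C5-O9 at the transition state of the endo meta path. Here C6-C3 has covered 54% of the way to its product bond order, and C5-O9 has covered 41% of the way to its product bond order.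

Endo para brings lengths of 2.04 Å for C5-C3 and 1.94 Å for C6-O9 at the transition state of the endo para path. Here C5-C3 has covered 51% of the way to its product bond order, and C6-O9 has covered 46% of the way to its product bond order.

Exo meta, then: its optimised structure has lengths of 1.96 Å for C6-C3 and 2.06 Å for C5-O9 at the transition state of the exo meta path. Here C6-C3 has covered 55% of the way to its product bond order, and C5-O9 has covered 39% of the way to its product bond order.

Now the heights. Here the level is ωB97M-V/def2-TZVP//B3LYP-D3(BJ)/def2-SVP in the gas phase, energies are told in electronic energy and a barrier is measured from the separated molecules, save where something else is named. Taking the paths in the same order, the calculation gives a 21.2 kcal/mol barrier in electronic energy above the separated molecules at ωB97M-V/def2-TZVP//B3LYP-D3(BJ)/def2-SVP in the gas phase on the exo para path. Next comes a 16.7 kcal/mol barrier in electronic energy above the separated molecules at ωB97M-V/def2-TZVP//B3LYP-D3(BJ)/def2-SVP in the gas phase on the endo meta path. The third figure is a 19.5 kcal/mol barrier in electronic energy above the separated molecules at ωB97M-V/def2-TZVP//B3LYP-D3(BJ)/def2-SVP in the gas phase on the endo para path. The fourth is an 18.5 kcal/mol barrier in electronic energy above the separated molecules at ωB97M-V/def2-TZVP//B3LYP-D3(BJ)/def2-SVP in the gas phase on the exo meta path.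

Now the meta pair, head to head. The endo meta path is favoured over the exo meta path, of the paths computed. Across that pair, going from the exo meta path to the endo meta path lowers the barrier in electronic energy above the separated molecules at ωB97M-V/def2-TZVP//B3LYP-D3(BJ)/def2-SVP in the gas phase by 1.8 kcal/mol, from 18.5 kcal/mol to 16.7 kcal/mol.

Over all four, the lowest barrier in electronic energy above the separated molecules at ωB97M-V/def2-TZVP//B3LYP-D3(BJ)/def2-SVP in the gas phase in the series is 16.7 kcal/mol, on the endo meta path. At the other end of the set, the highest barrier in electronic energy above the separated molecules at ωB97M-V/def2-TZVP//B3LYP-D3(BJ)/def2-SVP in the gas phase in the series is 21.2 kcal/mol, on the exo para path. The spread comes to a range of 4.5 kcal/mol between the lowest and the highest value of the barrier in electronic energy above the separated molecules at ωB97M-V/def2-TZVP//B3LYP-D3(BJ)/def2-SVP in the gas phase in the series.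

What about the other pairings? Within the para pair, the barrier in electronic energy above the separated molecules at ωB97M-V/def2-TZVP//B3LYP-D3(BJ)/def2-SVP in the gas phase on the endo para path, 19.5 kcal/mol, is lower than that on the exo para path, 21.2 kcal/mol. Across the exo pair, the barrier in electronic energy above the separated molecules at ωB97M-V/def2-TZVP//B3LYP-D3(BJ)/def2-SVP in the gas phase on the exo para path, 21.2 kcal/mol, is higher than that on the exo meta path, 18.5 kcal/mol. Across the endo pair, going from the endo para path to the endo meta path lowers the barrier in electronic energy above the separated molecules at ωB97M-V/def2-TZVP//B3LYP-D3(BJ)/def2-SVP in the gas phase by 2.8 kcal/mol, from 19.5 kcal/mol to 16.7 kcal/mol.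

Last question, on the saddle points themselves: how do the two new bonds stand against each other inside one path? For one of the para paths, C5-C3 and C6-O9 are about equally far along at the transition state of the endo para path. For one of the meta paths, at the transition state of the exo meta path, C6-C3 is further along than C5-O9. And where does each saddle point sit along its path? The transition state is central in all four paths.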